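`N#CC[S@:3]([S:8][CH3:1])=[O:5]>>[CH2:1]=[S:8].N#CC[S:3][OH:5]`

`C[S@@:3]([S:8][CH3:1])=[O:5]>>[CH2:1]=[S:8].C[S:3][OH:5]`

Each of the two reactions drawn here, read from left to right, is a syn elimination of a thiosulfinate over five centres, giving a thiocarbonyl compound and a sulfenic acid.

The single change between the two structures is the group on S3: a cyanomethyl group in the cyanomethyl member, a methyl group in the methyl member. Each reactant is a thiosulfinate: S3 carries that group, a double bond to O5 and a single bond to S8, and S8 carries a methyl group with C1 as its carbon and H1 as one of its hydrogens. In both reactions the H1-O5 bond forms, while the H1-C1 and S8-S3 bonds break. C1-S8 rises to a double bond, and S3-O5 drops to a single bond. The changed group stands directly on S3, an atom that loses its bond to S8. In the cyanomethyl member, the cyano group is attached to the methylene carbon bonded to S3. Both reactions give the same thiocarbonyl compound, with C1 double-bonded to S8. The other product is a sulfenic acid, with the changed group on S3, S3 bonded to O5, and the former H1 on O5.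

All barriers here are electronic energies in the gas phase; two barriers that lie 1.0 kcal/mol or less apart count as too close to call; both levels use one set of geometries, optimised at B3LYP-D3(BJ)/def2-SVP; the zero of both barriers is the reactant at its lowest located minimum. At M06-2X/def2-TZVP one finds a barrier of 27.6 kcal/mol for the cyanomethyl member and of 26.1 kcal/mol for the methyl member; the methyl member's is the lower by 1.5 kcal/mol. The barriers at ωB97M-V/def2-TZVP are 29.5 kcal/mol for the cyanomethyl member and 28.3 kcal/mol for the methyl member; the gap is 1.2 kcal/mol, and the lower barrier is the methyl member's. Between M06-2X/def2-TZVP and ωB97M-V/def2-TZVP the two barriers move by +1.9 kcal/mol (the cyanomethyl member) and +2.2 kcal/mol (the methyl member); the gap between the two, counted as the methyl member's barrier less the cyanomethyl member's, changes from -1.5 kcal/mol to -1.2 kcal/mol, by 0.3 kcal/mol. Over 87 counted pairs, made of 71 reactions of this class, a barrier's move has a median size of 2.1 kcal/mol, a gap's move one of 0.1 kcal/mol, and eight of ten gaps move by no more than 0.3 kcal/mol; of the 49 pairs with a called gap at M06-2X/def2-TZVP the order is the same at ωB97M-V/def2-TZVP for 47, the other way round for none and too close to call for 2; this pair is one of those counted. For a further pair of this class, the gap at ωB97M-V/def2-TZVP is estimated as the gap at M06-2X/def2-TZVP, plus or minus 0.3 kcal/mol in eight cases of ten; a single barrier is another matter: its median move, 2.1 kcal/mol, is at least twice the gap's, 0.1 kcal/mol; the 0.3 kcal/mol comes from the spread of the gaps' moves and says nothing of the error of either level. With 0.3 kcal/mol, the move of this pair's gap lies within the allowance of 0.3 kcal/mol; and the order stands: the lower barrier is the methyl member's at M06-2X/def2-TZVP and at ωB97M-V/def2-TZVP.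

How often such an estimate holds was counted on some computed cases of the class; for further cases it may hold less often.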